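B: What does the saddle point of this step look like, and how high does it stand?

A: Start from the drawn structures: `CC(C)[C:9]#[N+:2][N-:8]/[CH:7]=[C:10](/C)[CH3:1]>>CC(C)/[CH:9]=[N:2]/[N:8]=[CH:7]\[C:10](C)=[CH2:1]`. As drawn, from left to right, this step is a [1,6] shift of hydrogen from a methyl group, cis to the dipole on the far carbon of the vinyl group, to the nitrile carbon of an N-vinyl nitrile imine, giving an azine. This shift is one of two rival steps of this nitrile imine, and this calculation does not show it to beat the other, ring closure to a 4H-pyrazole.

B: Read the atoms for me. What sits on and around the reacting centres?

A: C9 is the nitrile carbon. It carries an isopropyl group and a triple bond to N2, which bears the formal plus charge. N8 bears the formal minus charge and is joined to N2 and to C7. C7 carries one hydrogen and a double bond to C10. C10 carries two methyl groups, and C1 is the carbon of one of them.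

B: Which bonds have to form and which have to break?

A: H1 sits on C1 in the reactant and on C9 in the product. H1-C1 breaks and H1-C9 forms.

B: And the chain between those two carbons?

A: As drawn, C1-C10 rises to a double bond, C7-N8 rises to a double bond, C10-C7 drops to a single bond, and N2-C9 goes from a triple to a double bond. The product carries no formal charges.

B: Where does H1 stand at the saddle point? Is it nearer one carbon?

A: The path starts with an H1-C1 distance of 1.10 Å at the reactant end of the path. The optimised saddle point has 1.37 Å for H1-C9 and 1.35 Å for H1-C1 at the transition state.

B: How far has each bond come, then?

A: The charges are IAO charges and the bond orders are of Wiberg's kind, in the IAO basis, at B3LYP-D3(BJ)/def2-SVP. H1-C9 has made 47% of its change in bond order at the transition state, and H1-C1 has made 49% of its change in bond order. At the transition state, H1-C1 and H1-C9 are about equally far along, with a synchronicity of 0.98 at the transition state.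

B: What about the chain at that point?

A: Near C10 the saddle point has a C1-C10 bond order of 1.28 at the transition state and a C10-C7 bond order of 1.48. Toward the nitrile carbon it has a C7-N8 bond order of 1.33, an N8-N2 bond order of 1.37 and an N2-C9 bond order of 1.96. The saddle point is central, and along the path the bonds change in one stage.

B: Does charge travel with the hydrogen?

A: H1 starts with a charge of 0.13 e on H1 at the reactant end of the path, and the saddle point gives it a charge of 0.12 e on H1 at the transition state. The receiving carbon has a charge of -0.04 e on C9 at the reactant end of the path, then a charge of 0.01 e on C9 at the transition state. The methyl carbon has a charge of -0.39 e on C1 at the reactant end of the path, then a charge of -0.35 e on C1 at the transition state.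

B: Now the height of that saddle point.

A: Unless something else is named, barriers are counted from the reactant at its lowest located minimum and given in free energy (harmonic, 1 M), in the gas phase, at B3LYP-D3(BJ)/def2-TZVP//B3LYP-D3(BJ)/def2-SVP. The calculation gives a 24.8 kcal/mol barrier in free energy (harmonic, 1 M) above the reactant at its lowest located minimum at B3LYP-D3(BJ)/def2-TZVP//B3LYP-D3(BJ)/def2-SVP in the gas phase.

B: And where does the step end?

A: The azine closes the step with a reaction energy that comes to -17.8 kcal/mol in free energy (harmonic, 1 M) between the reactant and the product, each at its lowest located minimum at B3LYP-D3(BJ)/def2-TZVP//B3LYP-D3(BJ)/def2-SVP in the gas phase.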